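What sits on the reacting atoms? In `COC(=O)[C:3](C1CC1)=[O:1]`, C3 carries a cyclopropyl group and a methyl ester group, and it is doubly bonded to the ketone oxygen O1. In `[CH:7]#[N+:6][S-:5]`, C7 carries one hydrogen and a triple bond to N6. N6 bears a formal positive charge, and S5, bonded to N6, bears a formal negative charge.

What does the whole step look like as drawn? It is `[CH:7]#[N+:6][S-:5].COC(=O)[C:3](C1CC1)=[O:1]>>COC(=O)[C@:3]1(C2CC2)[S:5][N:6]=[CH:7][O:1]1`.

The step drawn here, read from left to right, is a 1,3-dipolar cycloaddition of a nitrile sulfide to a carbonyl group.

Which bonds are new on the product side? Two bonds form. C7-O1 joins the hydrogen-bearing carbon of the nitrile sulfide to the ketone oxygen. S5-C3 joins the sulfur of the nitrile sulfide to the ketone carbon.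

Which bonds are gone? No bond between two atoms is lost outright. O1-C3 drops to a single bond. C7-N6 is drawn triple on the left and double on the right.

What does the product look like? The molecule `COC(=O)[C@@:3]1(C2CC2)[O:1][CH:7]=[N:6][S:5]1` holds a ring of five atoms. In it, C3 is bonded to O1, S5, the cyclopropyl group and the ester group. S5 and N6 bear no formal charge on the product side.

Reaction energies are differences between the separate, relaxed molecules of the two sides; the two levels differ in how the energy is computed, not in the structures: the geometries are those of B3LYP-D3(BJ)/def2-SVP; electronic energies in the gas phase are used throughout.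

This step's reaction energy reads -33.1 kcal/mol at B3LYP-D3(BJ)/def2-SVP and -30.0 kcal/mol at B3LYP-D3(BJ)/def2-TZVP: the reaction energy shifts by +3.1 kcal/mol.

Within the class, over 67 counted steps, the shift has its median at +3.0 kcal/mol; +2.2 kcal/mol to +3.8 kcal/mol holds eight of ten; this step, not one of those counted, lies inside that span.

Given a further step of the class, add 3.0 kcal/mol to the value at B3LYP-D3(BJ)/def2-SVP, and the result estimates that step's reaction energy at B3LYP-D3(BJ)/def2-TZVP; 0.8 kcal/mol is the margin (how far that span reaches from its median); such a margin covers the move from one level to the other and says nothing of the error left at the second.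

This step by the rule: -33.1 kcal/mol plus 3.0 kcal/mol comes to -30.1 kcal/mol; the value computed at B3LYP-D3(BJ)/def2-TZVP is -30.0 kcal/mol, 0.1 kcal/mol away, inside the margin; without the median shift the two values lie 3.1 kcal/mol apart. With the geometries unchanged, a better level, ωB97M-V/def2-TZVP, gives this step a reaction energy of -39.7 kcal/mol.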